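Let us start with what sits on the reacting atoms in `CC1([C@@]2(C)CC[C@@H]1C/C2=N\CC[N:4]1CCC(CC1)C)C.C[CH2:6][Br:3]>>CC1(C)[C@@H]2CC[C@@]1(C)/C(=N/CC[N@+:4]1([CH2:6]C)CC[C@H](C)CC1)C2.[Br-:3]`. N4 is a ring nitrogen with three carbons on it: two belong to the ring, and the third begins a two-carbon chain that ends at an imine nitrogen. That imine nitrogen is joined by its double bond to a bridged bicyclic framework. C6 is a methylene carbon that carries a methyl group and Br3. In the product we see N4 with four carbons and a formal positive charge, and Br3 stands alone as bromide. So one bond forms and one breaks: N4-C6 forms, C6-Br3 breaks.

The change drawn is a displacement of halide from an alkyl halide by a tertiary amine.

Before we look at any numbers, let us take the forecaster's reasoning. The forecaster reasoned that two neutral molecules give an ion pair with nothing to stabilise the separated charge. The forecaster expected a late transition state for that reason. It judged N4 to be a good nucleophile with an exposed lone pair. It thought the methyl group on C6 would add to the barrier. Bromide should make the stretching of its bond less costly. It argued that contact with the large substrate would lower the barrier. It also thought the imine nitrogen might give some electrostatic help to the positive charge. The forecaster pictured the carbon-bromine bond strongly stretched and the N4-C6 bond noticeably longer than a finished one.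

Now we draw the pictures side by side. In the reactant we have C6-Br3 measuring 1.96 Å at the path's start. The saddle point shows lengths of 2.06 Å for N4-C6 and 2.48 Å for C6-Br3 in the transition state. In the product we have an N4-C6 separation of 1.52 Å at the path's end.

The blind guess of 2.10 Å for N4-C6 at the saddle point is 0.04 Å longer than the calculated value. As for the breaking bond, the guess of 2.50 Å for C6-Br3 is 0.02 Å longer than the calculated value.

Lengths are one measure, and we want a second. GFN2-xTB provided charges and Wiberg bond orders. On that scale we write a bond order of 0.31 for N4-C6 at the saddle, next to a bond order of 0.57 for C6-Br3. These bond orders put the saddle earlier than the late transition state that the forecaster expected.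

Which partner gives electrons? The substrate has given up charge at the transition state, and the bromoethane has taken up charge at the saddle point.

That leaves the height of the step. Values are gas-phase electronic energy, counted from the separate molecules, except where stated. Both energies and geometries were computed with OrbMol v2, a neural network potential. The calculation arrives at a barrier that comes to 17.6 kcal/mol. The blind guess of 20.0 kcal/mol for the barrier lies 2.4 kcal/mol over the calculated value. One initial conformer underlies the barrier. The potential aims to copy ωB97M-V in def2-TZVPD.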